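`CC[C@@H:8]([CH2:6]C1OCCO1)[O:3][C:7](SC)=[S:1]>>CC/[CH:8]=[CH:6]/C1OCCO1.CS[C:7](=[O:3])[SH:1]`

`CC[C@H:8]([CH2:6]C(F)(F)F)[O:3][C:7](SC)=[S:1]>>CC/[CH:8]=[CH:6]/C(F)(F)F.CS[C:7](=[O:3])[SH:1]`

The two reactions drawn here belong to one class: read from left to right, each is a Chugaev elimination.

What stays the same in both reactions is the reacting core. In the 1,3-dioxolan-2-yl member and the trifluoromethyl member alike, the reactant is a methyl xanthate: C8 bears an ethyl group and O3, O3 is joined to C7, and C7 holds a methylthio group and the doubly bonded S1. C8 is also joined to the methylene carbon C6, which carries H6. The H6-S1 bond forms, H6-C6 breaks and C8-O3 breaks. The reacting atoms form a ring of six atoms at the transition state. C6-C8 rises to a double bond, O3-C7 rises to a double bond, and C7-S1 drops to a single bond. The changed group stands on C6, an atom whose bond to H6 breaks, and next to C8. In the 1,3-dioxolan-2-yl member it is a ring of five atoms, two of them oxygen, attached through the carbon between those oxygens; in the trifluoromethyl member it is a carbon bearing three fluorines. Each reaction gives a trans alkene, with the ethyl group on C8 and the changed group on C6. The second product is common to both: C7 holds O3 as a carbonyl oxygen, the methylthio group and S1, which now bears the former H6.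

The barriers are given at B3LYP-D3(BJ)/def2-SVP, in the gas phase, all of them; the zero of both barriers is the reactant at its lowest located minimum; at 1.0 kcal/mol or less a gap counts as too close to call; no structure is optimised anew for the other kind of energy: geometries and harmonic frequencies are those of B3LYP-D3(BJ)/def2-SVP; the zero-point-corrected energy is the electronic energy plus the zero-point energy of the harmonic vibrations. The 1,3-dioxolan-2-yl member comes to a barrier of 32.6 kcal/mol in electronic energy, the trifluoromethyl member to one of 37.4 kcal/mol, a gap of 4.8 kcal/mol with the 1,3-dioxolan-2-yl member as the lower. In the zero-point-corrected energy the calculation gives 28.2 kcal/mol for the 1,3-dioxolan-2-yl member and 32.3 kcal/mol for the trifluoromethyl member; the gap is 4.1 kcal/mol, and the lower barrier is the 1,3-dioxolan-2-yl member's. The 1,3-dioxolan-2-yl member's barrier moves by -4.4 kcal/mol from electronic energy to the zero-point-corrected energy, the trifluoromethyl member's by -5.1 kcal/mol; the gap, the trifluoromethyl member's barrier less the 1,3-dioxolan-2-yl member's, goes from +4.8 kcal/mol to +4.1 kcal/mol: a move of 0.7 kcal/mol. Among 119 counted pairs that 134 reactions of the class form, a gap moves by 0.3 kcal/mol in the median where a barrier moves by 4.5 kcal/mol (sizes alone), and by 0.7 kcal/mol or less in eight pairs of ten; of the 86 pairs with a called gap in electronic energy the order is the same in the zero-point-corrected energy for 79, the other way round for none and too close to call for 7; this pair is among those counted. If a further pair of this class is in question, the estimate of the gap in the zero-point-corrected energy is the gap in electronic energy, to within 0.7 kcal/mol in eight cases of ten; against a gap's 0.3 kcal/mol, a barrier's own median move is 4.5 kcal/mol: twice as much or more; what is counted is what the change of the kind of energy does to a pair's gap, not the error of the harmonic treatment. This pair's gap moves by 0.7 kcal/mol, within the allowance of 0.7 kcal/mol; the order of the two holds, with the 1,3-dioxolan-2-yl member the lower in electronic energy as in the zero-point-corrected energy.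

How often such an estimate holds was counted on some computed cases of the class; for further cases it may hold less often.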